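`CC(C)(C)/[CH:3]=[CH:9]/[CH2:6][B:1](Cl)Cl`

Look at boron and its two carbon neighbours, old and new: B1-C3 has to form and B1-C6 has to break, in the reaction `CC(C)(C)/[CH:3]=[CH:9]/[CH2:6][B:1](Cl)Cl>>CC(C)(C)[C@@H:3]([CH:9]=[CH2:6])[B:1](Cl)Cl`. As drawn, from left to right, this step is a 1,3-borotropic shift of an allylboron compound.

What is the molecule on the left? Read it from the boron end. B1 carries two chlorine atoms and one carbon, the methylene carbon C6. C6 is joined to C9 by a single bond, and C9 is joined to C3 by a double bond, drawn trans. C9 carries one hydrogen and C6 carries two. C3 carries one hydrogen and a tert-butyl group, attached through its quaternary carbon.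

Is any ring drawn? None, on either side of the arrow: both molecules are open chains, and neither carries a formal charge. They are isomers, with every atom of the left side present on the right.

Where does boron end up? On C3, at the other end of the three-carbon unit C6, C9, C3. C9 stands in the middle, bonded to boron on neither side, and keeps its one hydrogen. The carbon chain has its own pair of changes: C6-C9 rises to a double bond, and C9-C3 drops to a single bond. The two chlorine atoms stay on B1, and the tert-butyl group stays on C3.

What is new on the right? C3 is now a stereocentre as drawn, bearing boron, the tert-butyl group, one hydrogen and a vinyl group, and C6 is the methylene end of that vinyl group.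

Gas phase, electronic energies, barriers from the reactant at its lowest located minimum; the geometries come from B3LYP-D3(BJ)/def2-SVP. At B3LYP/def2-SVP this step's barrier is 26.9 kcal/mol, at B3LYP-D3(BJ)/def2-SVP 23.9 kcal/mol: a move by -3.0 kcal/mol. The 131 steps of its class computed alike show -2.2 kcal/mol in the median for that change, eight of ten between -3.0 kcal/mol and -1.4 kcal/mol: this step lies at the lower edge of that span. In eight of ten or more of these steps the class's median, added to the barrier at B3LYP/def2-SVP, gave the barrier at B3LYP-D3(BJ)/def2-SVP to within 0.8 kcal/mol: on a next step of the class computed alike allow for that much. On this step itself 26.9 kcal/mol with the median added gives 24.7 kcal/mol, 0.8 kcal/mol from the 23.9 kcal/mol at B3LYP-D3(BJ)/def2-SVP: within that allowance; with nothing added the two barriers lie 3.0 kcal/mol apart; this step is one of the 131 steps counted.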